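Question: in the step `O=[C:5]1[CH2:3][C@H:7](c2ccc(Br)cc2)[CH2:8]1>>O=[C:5]=[CH2:3].Brc1ccc([CH:7]=[CH2:8])cc1`, which groups sit at the reacting atoms, and which bonds change between which labelled atoms? As drawn, from left to right, this step is a [2+2] cycloreversion of a cyclobutanone to a ketene and an alkene. The carbonyl carbon C5 of the reactant `O=[C:5]1[CH2:3][CH:7](c2ccc(Br)cc2)[CH2:8]1` bears the oxygen and has the methylene carbons C3 and C8 as its ring neighbours. C7 is the fourth ring atom, bonded to C3 and C8, and it carries one hydrogen and a phenyl ring with bromine in the para position. The two bonds C3-C7 and C8-C5 break. C3-C5 rises to a double bond, which gives the ketene `[CH2:3]=[C:5]=O`: here C5 has double bonds to both the oxygen and C3, and C3 is a methylene end. C7-C8 rises to a double bond as well, which gives the alkene `[CH2:8]=[CH:7]c1ccc(Br)cc1`: here C8 is a methylene end, and C7 holds the hydrogen and the bromine-bearing phenyl ring. The barriers told here are electronic energies, all at B3LYP-D3(BJ)/def2-SVP; barriers are heights above the reactant at its lowest located minimum; nothing was optimised in a solvent model: the gas-phase geometries are kept, and the energy in such a model is computed on them as they are. This step's barrier stands at 37.8 kcal/mol in a conductor-like polarizable continuum model of acetonitrile and at 39.0 kcal/mol in the SMD (solvation model based on density) continuum model of acetonitrile, and the shift is +1.2 kcal/mol. Among the steps counted for the class, 53 in all, the median of the shifts is +1.1 kcal/mol, and +0.8 kcal/mol to +1.4 kcal/mol is the span of eight in ten; this step belongs to those counted and lies within that span. Should a further step of the class come up, add 1.1 kcal/mol to the value in the conductor-like model of acetonitrile, and the result estimates that step's barrier in the SMD model of acetonitrile; the margin on that is 0.3 kcal/mol, the farthest that the span runs from its median; the margin is as wide as the shift scatters in the class and says nothing of a model's accuracy. On the present step 37.8 kcal/mol plus 1.1 kcal/mol comes out at 38.9 kcal/mol; the calculation in the SMD model of acetonitrile gives 39.0 kcal/mol, a distance of 0.1 kcal/mol, inside the margin; with nothing added the gap would be 1.2 kcal/mol.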